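What does the drawing fix before any calculation? The methoxymethyl member starts as `COC[C:6]#[C:5][C:9](C)(C)[O:2][S:7]C`. C9 carries two methyl groups and O2, O2 is joined to S7, S7 carries a methyl group, and C5 and C6 share the triple bond. The step as drawn is `COC[C:6]#[C:5][C:9](C)(C)[O:2][S:7]C>>COC[C:6](=[C:5]=[C:9](C)C)[S@:7](C)=[O:2]`. C6-S7 forms and C9-O2 breaks. The reacting atoms form a ring of five atoms at the transition state.

What is changed? The group on C6: methoxymethyl in one member, pentafluorophenyl in the other. That group sits directly on an atom that gains a bond, the new one to S7.

What should such a change do? The forecaster reasoned that the methoxymethyl group would give the forming allene no conjugation and only a weak inductive pull. The forecaster pictured partial negative charge building at C6 as the sulfur arrives. It reasoned that the fluorinated ring would spread that charge into its pi system. It expected this help to be greater at the transition state than in the reactant. The forecaster concluded that the pentafluorophenyl member should have the lower barrier, and it guessed a definite size for the gap.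

Here the level is ωB97M-V/def2-TZVP//B3LYP-D3(BJ)/def2-SVP in the gas phase, energies are told in electronic energy and a barrier is measured from the minimum at the reactant end of the path, save where something else is named. The blind forecast that the pentafluorophenyl member would have the lower barrier does not hold: the barrier in electronic energy above the minimum at the reactant end of the path at ωB97M-V/def2-TZVP//B3LYP-D3(BJ)/def2-SVP in the gas phase for the pentafluorophenyl member, 23.1 kcal/mol, is higher than that for the methoxymethyl member, 19.5 kcal/mol. On the size of the gap, the blind forecast of 3.0 kcal/mol for the gap by which the pentafluorophenyl member would lie below the other, both barriers taken in electronic energy above the minimum at the reactant end of the path at ωB97M-V/def2-TZVP//B3LYP-D3(BJ)/def2-SVP in the gas phase, came out 6.6 kcal/mol too large. What separates the two barriers, then, taken from one member to the other? In the calculation, the barrier in electronic energy above the minimum at the reactant end of the path at ωB97M-V/def2-TZVP//B3LYP-D3(BJ)/def2-SVP in the gas phase of the methoxymethyl member lies 3.6 kcal/mol below that of the pentafluorophenyl member.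

What has to be known now is the geometry at each saddle point. The group stands on C6, and the bond to look at is C6-S7. In the optimised structures, C6-S7 at the transition state of the methoxymethyl member, 2.36 Å, is shorter than that bond at the transition state of the pentafluorophenyl member, 2.43 Å. What of C9-O2, at the other end of the ring? The methoxymethyl member comes to C6-S7 at 2.36 Å and C9-O2 at 1.91 Å at the transition state of the methoxymethyl member, and the pentafluorophenyl member comes to C6-S7 at 2.43 Å and C9-O2 at 1.92 Å at the transition state of the pentafluorophenyl member.

Distances alone leave open how much of each bond change has happened, and a measure is needed for that. Bond orders are Wiberg bond orders in the IAO basis, at B3LYP-D3(BJ)/def2-SVP. How far have the two bonds come, and how evenly? The two members are about the same in the C9-O2 distance, the mean share of their change in bond order that the two forming and breaking bonds have made and the synchronicity, all at the transition state. Where along the path does the saddle point stand? The transition state is central in both members.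

Where does the step end? In the computed energies, the reaction energy in electronic energy between the minima at the two ends of the path at ωB97M-V/def2-TZVP//B3LYP-D3(BJ)/def2-SVP in the gas phase for the pentafluorophenyl member, 0.5 kcal/mol, is higher than that for the methoxymethyl member, -2.6 kcal/mol.

Does the distance at the transition state go along with the barrier here?

In this pair the lower barrier in electronic energy above the minimum at the reactant end of the path at ωB97M-V/def2-TZVP//B3LYP-D3(BJ)/def2-SVP in the gas phase goes with the shorter C6-S7 distance at the transition state.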